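The forecaster thought of the class of the step on seeing the two structures. As drawn, they are `O=C1CCC(c2ccc(-n3ccnc3[S@@:7]([CH2:5][CH:1]=[CH2:9])=[O:4])cc2)=NN1>>c1c(ccc(c1)C1CCC(NN=1)=O)-n1ccnc1[S:7][O:4][CH2:9][CH:1]=[CH2:5]`. In kind, the step is a [2,3]-sigmatropic shift of an allyl sulfoxide.

What do the drawings show? On the left, sulfur S7 bears O4, an allyl group through C5, and an imidazole ring through the ring carbon between the two nitrogens. On the right, S7 keeps O4 and the imidazole ring, and the allyl group sits on O4 through C9. C9-O4 forms and C5-S7 breaks. C9-C1 becomes a single bond, C1-C5 rises to a double bond, and S7-O4 becomes single. A benzene ring links an imidazole nitrogen to a six-membered ring with two nitrogens and a carbonyl group, and this part of the molecule is the same on both sides.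

What should the transition state look like? The forecaster pictured one cyclic concerted transition state. The forecaster reasoned that C5-S7 should be stretched from its usual length. C9-O4 should be long there compared with the same bond in the product.

How high should the barrier be? The forecaster reasoned from the slow racemisation of allyl aryl sulfoxides at moderate temperatures. It thought the electronic barrier might be a little higher for the parent system. The forecaster argued that the electron-poor imidazolyl group should offset this by weakening the carbon-sulfur bond. It expected the distant aryl and pyridazinone portion to have almost no direct effect. The forecaster concluded with one firm value for the barrier.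

The calculation can now answer the same questions. A neural network potential named OrbMol v2 produced both geometries and energies. Here barriers count from the minimum on the reactant side, in gas-phase electronic energy.

How high is the step? It comes out with a barrier of 23.9 kcal/mol. The blind guess of 20.0 kcal/mol for the barrier lies 3.9 kcal/mol under the calculated value. One initial conformer stands behind the barrier.

Next comes the bonding at the transition state. Here Wiberg bond orders come from GFN2-xTB. The two bonds drawn as forming and breaking appear as C9-O4 with a bond order of 0.35 at the saddle and C5-S7 with a bond order of 0.36. The allyl carbons and the sulfur-oxygen link carry C1-C5 with a bond order of 1.50, C9-C1 with a bond order of 1.44 and S7-O4 with a bond order of 1.58.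

What about the carbon-oxygen distance? The product has a C9-O4 distance of 1.44 Å at the path's end, and the saddle point has C9-O4 measuring 2.00 Å at the saddle point. The guess of 2.05 Å for C9-O4 is 0.05 Å longer than the calculated value.

And the carbon-sulfur distance? The reactant has a C5-S7 separation of 1.83 Å at the start of the path, and the saddle point has a C5-S7 separation of 2.41 Å at the transition state. The forecast of 2.35 Å for C5-S7 is 0.06 Å shorter than the calculated value. The potential aims to copy ωB97M-V in def2-TZVPD. To agree with DFT on similar steps, the energy of the saddle point was lowered by three tenths of a kcal/mol.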